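Student: How high is the barrier for turning `[H]/N=C(\N)N1CO1` into `NC1=NOCN1`, what does the saddle point look like, and how close does a guess from the drawings alone come?

The forecaster could see the two structures, the list of bonds that change, and the level and medium that were asked for. It saw no energy, no length and no bond order. Here is the labelled reaction: `[H]/[N:3]=[C:4](\N)[N:2]1O[CH2:7]1>>N[C:4]1=[N:2]O[CH2:7][NH:3]1`. In the reactant, C7 sits in a three-membered ring with N2 and an oxygen atom. N2 is bonded to C4, and C4 is doubly bonded to N3 and carries an amino group. In the product, C7 keeps its oxygen atom, and the ring has five members. Between the two drawings C7-N3 forms and C7-N2 breaks. N2-C4 rises to a double bond and C4-N3 drops to a single bond. The reacting atoms C7, N2, C4 and N3 make a ring of four atoms at the saddle point.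

Now the forecast. The forecaster reasoned that N3 could not approach C7 from behind the breaking bond, since only one atom ties N2 to N3. It thought that the bonding at C7 should therefore be poor at the saddle point, and that this would push the barrier up. Against that, the forecaster argued that the small ring should open readily and that the lone pair on N3 should be well placed to donate. It also expected the amino group to help N3 attack. The forecaster judged that the product would be the more comfortable ring, so the step should release energy. It thought this might pull the saddle point toward the reactant side, but it expected the four-atom arrangement to keep both partial bonds stretched to a like degree. The forecaster concluded that the transition state would be central, with the breaking bond expected to be a little shorter than the forming one.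

Next, what the calculation gives for the geometry. The saddle point shows lengths of 2.46 Å for C7-N3 and 1.95 Å for C7-N2 at the transition state. To say how far each bond has changed we need a definition: the bond orders are of Wiberg's kind, in the IAO basis and the charges are IAO charges, at B3LYP-D3(BJ)/def2-SVP on the data set's geometries. On that scale the calculation gives C7-N3 with a bond order of 0.16 at the transition state and C7-N2 with a bond order of 0.48. On how far each has come: C7-N3 has made 14% of its change in bond order, and C7-N2 has made 51% of its change in bond order. For the pair, on average the two forming and breaking bonds stand at 32% of their change in bond order. The two bonds inside the amidine unit appear as N2-C4 with a bond order of 1.12 and C4-N3 with a bond order of 1.66.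

Now we need energies, and a convention for them: barriers are counted from the reactant as the data set optimised it on its own; unless something else is named they are given in electronic energy, in the gas phase, at B3LYP-D3/TZVP. The energies are the RGD1 data set's own, at B3LYP-D3/TZVP; the set assigned the saddle point to this reaction with a trained classifier and reports no path followed from it at a DFT level; bond orders and charges are ours, at B3LYP-D3(BJ)/def2-SVP on the data set's geometries. The calculation gives a barrier of 41.0 kcal/mol in electronic energy at B3LYP-D3/TZVP in the gas phase (above the reactant as the data set optimised it on its own). For the balance of the two sides it gives a reaction energy of -20.7 kcal/mol in electronic energy at B3LYP-D3/TZVP in the gas phase (between the molecules of the two sides, each as the data set optimised it on its own). For the way back it gives a reverse barrier of 61.8 kcal/mol in electronic energy at B3LYP-D3/TZVP in the gas phase (above the product as the data set optimised it on its own).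

Finally the verdicts, item by item. On the height of the climb: the blind forecast of 32.0 kcal/mol for the barrier in electronic energy at B3LYP-D3/TZVP in the gas phase (above the reactant as the data set optimised it on its own) came out 9.0 kcal/mol too low. On the forming bond: the blind forecast of 2.00 Å for C7-N3 at the transition state came out 0.46 Å too short. On the breaking bond: the forecast of 1.90 Å for C7-N2 came out 0.05 Å too short, which counts as a hit. On the character of the saddle point: the blind forecast that the transition state would be central does not hold: the saddle point is early.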